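`C[C:7]#[N+:6][S-:3].COC[C:9](c1ncco1)=[O:4]`

Two new bonds have to be made, C7-O4 and S3-C9. Two drawn bonds change as well: O4-C9 drops to a single bond, and C7-N6 is drawn triple on the left and double on the right. The reaction as drawn is `C[C:7]#[N+:6][S-:3].COC[C:9](c1ncco1)=[O:4]>>COC[C@:9]1(c2ncco2)[S:3][N:6]=[C:7](C)[O:4]1`.

In `C[C:7]#[N+:6][S-:3]` a methyl group stands on C7, and N6 is bonded to C7 and S3. The formal plus charge lies on N6, the formal minus charge on S3, and S3 is the terminal atom of the chain. In `COC[C:9](=[O:4])c1ncco1` O4 is the carbonyl oxygen. The carbonyl carbon C9 bears a methoxymethyl group and an oxazole ring, joined through the ring carbon that lies between the ring nitrogen and the ring oxygen. Each new bond joins an atom of `C[C:7]#[N+:6][S-:3]` to an atom of `COC[C:9](=[O:4])c1ncco1`: O4 goes to C7, and S3 goes to C9. In `COC[C@@:9]1(c2ncco2)[O:4][C:7](C)=[N:6][S:3]1`, C9 carries both S3 and O4, and N6 links S3 to C7. The new ring of `COC[C@@]1(c2ncco2)OC(C)=NS1` has five members.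

The step drawn here, read from left to right, is a 1,3-dipolar cycloaddition of a nitrile sulfide to a carbonyl group.

The atoms to watch along the path are the two pairs that end up bonded, O4 with C7 and S3 with C9. Energies are given in electronic energy at B3LYP-D3(BJ)/def2-SVP in the gas phase, unless something else is named, and a barrier is counted from the complex of the two partners. Bond orders are Wiberg bond orders in the IAO basis and charges are IAO charges. What lengths and bond orders do C7-O4 and S3-C9 have on the rising part of the path? At 25% of the stretch of the path in which the bonds change the electronic energy at B3LYP-D3(BJ)/def2-SVP in the gas phase is 7.7 kcal/mol above the complex of the two partners, with C7-O4 at 2.16 Å (bond order 0.14), S3-C9 at 2.68 Å (0.20).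

Where does the transition state lie? The transition state lies at 41% of the stretch of the path in which the bonds change.

How far have the bond changes come at that point? Judged by how far the bond changes have come at the transition state, 32% on average (under 40% early, over 60% late), the transition state is early; the per cent of the stretch says where it lies on the way, which is another measure.

Which lengths and bond orders do C7-O4 and S3-C9 have at the transition state? At 41% of the stretch of the path in which the bonds change the electronic energy at B3LYP-D3(BJ)/def2-SVP in the gas phase is 9.5 kcal/mol above the complex of the two partners, with C7-O4 at 1.95 Å (bond order 0.31), S3-C9 at 2.57 Å (0.32).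

How high is the transition state? The climb comes out as a barrier in electronic energy above the complex of the two partners at B3LYP-D3(BJ)/def2-SVP in the gas phase that comes to 9.5 kcal/mol. Beside it stands a barrier in electronic energy above the complex of the two partners at ωB97M-V/def2-TZVP//B3LYP-D3(BJ)/def2-SVP in the gas phase that comes to 10.6 kcal/mol. The path runs in one stage.

What lengths and bond orders do C7-O4 and S3-C9 have on the descent from the transition state? At 73% of the stretch of the path in which the bonds change the electronic energy at B3LYP-D3(BJ)/def2-SVP in the gas phase is 4.7 kcal/mol below the complex of the two partners, with C7-O4 at 1.48 Å (bond order 0.87), S3-C9 at 2.33 Å (0.63). The point at 73% of that stretch is not the path's end: its energy stands 15.9 kcal/mol above the minimum at the product end of the path. The step has a -20.6 kcal/mol reaction energy in electronic energy between the minima at the two ends of the path at B3LYP-D3(BJ)/def2-SVP in the gas phase. For steps much like this one the more reliable ωB97M-V/def2-TZVP puts the reaction energy about 12 kcal/mol lower than B3LYP-D3(BJ)/def2-SVP does, which would make it about -33 kcal/mol for this step.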